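Which bonds have to be made and broken in `COC[C:8]([N-:5][N+:9]#[C:2]C)=[O:7]>>COC[c:8]1[n:5][n:9][c:2](C)[o:7]1`?

The step drawn here, read from left to right, is a ring closure of an N-acyl nitrile imine to a 1,3,4-oxadiazole.

One new bond is made, C2-O7, and no bond breaks: every bond of the reactant is still there in the product. Three bonds change their order as drawn. C8-O7 is a double bond in the reactant, and it drops to a single bond. N5-C8 is a single bond in the reactant, and it rises to a double bond. C2-N9 is drawn as a triple bond in the reactant and as a double bond in the product.

Now read the reactant as an open chain of five atoms: O7, C8, N5, N9, C2. O7 is the carbonyl oxygen, and it is bonded to C8 alone. Besides O7 and N5, C8 bears the methoxymethyl group, a methylene carbon joined to an ether oxygen that carries a methyl group. N5 carries the formal negative charge and is joined to N9, which carries the formal positive charge. C2 is bonded to N9 and bears a methyl group. Neither C2 nor C8 carries a hydrogen atom. O7 and C2 are the two ends of the chain, and they are the atoms that meet. The product is a neutral five-membered ring of O7, C8, N5, N9 and C2, with no formal charges left on N5 or N9, the methyl group on C2 and the methoxymethyl group on C8.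

Gas phase, electronic energies, barriers from the reactant at its lowest located minimum; the geometries come from B3LYP-D3(BJ)/def2-SVP. This step's barrier reads 8.0 kcal/mol at B3LYP/def2-SVP and 7.1 kcal/mol at B3LYP-D3(BJ)/def2-SVP, a move by -0.9 kcal/mol. Over 97 steps of the class, computed alike, that change has a median of -1.1 kcal/mol; its middle eight tenths run from -1.2 kcal/mol to -0.8 kcal/mol: this step lies inside that span. A next step of this class computed alike: its barrier at B3LYP/def2-SVP plus the class's median, give or take 0.3 kcal/mol, is what to expect at B3LYP-D3(BJ)/def2-SVP: it held in eight of ten or more of these steps. On this step itself 8.0 kcal/mol with the median added gives 6.9 kcal/mol, 0.2 kcal/mol from the 7.1 kcal/mol at B3LYP-D3(BJ)/def2-SVP: within that allowance; with nothing added the two barriers lie 0.9 kcal/mol apart; this step is itself among the 97 steps counted.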